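The bonds to make in `O=[C:3]=[C:6](Cl)Cl.CC[C:7]#[C:9]COC>>CC[C:7]1=[C:9](COC)[C:3](=O)[C:6]1(Cl)Cl` are C6-C7 and C3-C9. C6-C3 drops to a single bond. C9-C7 is drawn triple on the left and double on the right, and no bond is drawn as broken. C3 keeps its oxygen and C6 keeps both chlorines, while C7 carries the ethyl group and C9 the methoxymethyl group. On the right, C3, C6, C7 and C9 make up a four-membered ring, with C7 joined to C6 and C9 joined to C3. As drawn, from left to right, this step is a [2+2] cycloaddition of a ketene with an alkyne to a cyclobutenone.

The saddle point and the minima on both sides were optimised at B3LYP-D3(BJ)/def2-SVP, and every other level here is a single point on those structures. How high is the barrier at the geometry's own level? What does each single point do to that number, and in which direction? Unless something else is named, barriers are counted from the separated molecules and given in electronic energy, in the gas phase, at B3LYP-D3(BJ)/def2-SVP.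

Start with the shifts, taking one level at a time. Going from B3LYP-D3(BJ)/def2-SVP to B3LYP/6-31G(d)//B3LYP-D3(BJ)/def2-SVP, in electronic energy in the gas phase, raises the barrier, counted from the separated molecules, by 6.9 kcal/mol. The next question concerns the dispersion term by itself. At B3LYP-D3(BJ)/def2-SVP, in electronic energy, the D3(BJ) dispersion term lowers the barrier, counted from the separated molecules, by 8.8 kcal/mol. In the next single point the dispersion term stays and the basis set changes. Going from B3LYP-D3(BJ)/def2-SVP to B3LYP-D3(BJ)/6-31G(d)//B3LYP-D3(BJ)/def2-SVP, in electronic energy in the gas phase, lowers the barrier, counted from the separated molecules, by 1.9 kcal/mol. A second basis set then takes its place. Going from B3LYP-D3(BJ)/def2-SVP to B3LYP-D3(BJ)/def2-TZVP//B3LYP-D3(BJ)/def2-SVP, in electronic energy in the gas phase, raises the barrier, counted from the separated molecules, by 2.6 kcal/mol. The last level differs in both its functional and its basis set. Going from B3LYP-D3(BJ)/def2-SVP to M06-2X/6-311+G(d,p)//B3LYP-D3(BJ)/def2-SVP, in electronic energy in the gas phase, raises the barrier, counted from the separated molecules, by 3.6 kcal/mol.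

Now the barriers themselves, with the geometry's own level in front and the others in the same order. Level after level on the same structures (the saddle point and the minima on both sides, from B3LYP-D3(BJ)/def2-SVP), the barrier in electronic energy above the separated molecules in the gas phase reads 4.4 kcal/mol at B3LYP-D3(BJ)/def2-SVP, 11.3 kcal/mol at B3LYP/6-31G(d), 13.2 kcal/mol at B3LYP/def2-SVP, 2.5 kcal/mol at B3LYP-D3(BJ)/6-31G(d), 7.0 kcal/mol at B3LYP-D3(BJ)/def2-TZVP and 8.0 kcal/mol at M06-2X/6-311+G(d,p).

The other end of the step is the ring product `CCC1=C(COC)C(=O)C1(Cl)Cl`, set against the two separate starting molecules. The geometry's own level assigns the step a -62.7 kcal/mol reaction energy between the separate, relaxed molecules of the two sides, in electronic energy at B3LYP-D3(BJ)/def2-SVP in the gas phase. The first pair of single points brings a -55.9 kcal/mol reaction energy between the separate, relaxed molecules of the two sides, in electronic energy at B3LYP/6-31G(d)//B3LYP-D3(BJ)/def2-SVP in the gas phase and a -54.7 kcal/mol reaction energy between the separate, relaxed molecules of the two sides, in electronic energy at B3LYP/def2-SVP//B3LYP-D3(BJ)/def2-SVP in the gas phase. The second pair brings a -63.9 kcal/mol reaction energy between the separate, relaxed molecules of the two sides, in electronic energy at B3LYP-D3(BJ)/6-31G(d)//B3LYP-D3(BJ)/def2-SVP in the gas phase and a -54.7 kcal/mol reaction energy between the separate, relaxed molecules of the two sides, in electronic energy at B3LYP-D3(BJ)/def2-TZVP//B3LYP-D3(BJ)/def2-SVP in the gas phase. The final single point assigns the step a -59.5 kcal/mol reaction energy between the separate, relaxed molecules of the two sides, in electronic energy at M06-2X/6-311+G(d,p)//B3LYP-D3(BJ)/def2-SVP in the gas phase.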